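As drawn, the dipole `[O-:6][N+:4]#[C:7]Cl` carries a chlorine on C7, which is joined to N4, and N4 bears the terminal oxygen O6. Its partner `O=C1[CH:9]=[CH:3]C(=O)C(Br)=C1` is a six-membered ring with two carbonyl groups. C3 and C9 are the two hydrogen-bearing carbons of one ring double bond, each next to a carbonyl carbon, while the bromine sits on the other ring double bond. In the product `O=C1C=C(Br)C(=O)[C@@H:3]2[O:6][N:4]=[C:7](Cl)[C@H:9]12` C7-C9 forms and O6-C3 forms, so a five-membered ring is fused to the six-membered one. C9-C3 drops to a single bond, and N4-C7 drops from a triple to a double bond.

From the structures, the forecaster reasoned that a double bond flanked by two carbonyl groups should be well activated toward a small dipole. It reasoned further that both partners would be poor in electrons, so that the pairing should be imperfectly polarized and the barrier should stand somewhat above the smallest values for additions of this type. For the reaction energy, the forecaster argued that trading two pi bonds for two sigma bonds should release much energy. The forecaster thought that the lost cross-conjugation of the ring would take back a part of this gain.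

A convention comes before any value: unless something else is named, an energy here is an electronic energy at ωB97M-V/def2-TZVP on geometries from B3LYP-D3(BJ)/def2-SVP in the gas phase, and a barrier is counted from the separated molecules. On that footing the saddle point, whose reacting atoms form a ring of five, lies at a 6.0 kcal/mol barrier in electronic energy above the separated molecules at ωB97M-V/def2-TZVP//B3LYP-D3(BJ)/def2-SVP in the gas phase. The blind forecast of 11.0 kcal/mol for the barrier in electronic energy above the separated molecules at ωB97M-V/def2-TZVP//B3LYP-D3(BJ)/def2-SVP in the gas phase was 5.0 kcal/mol too high. The product side is described by a reaction energy of -50.3 kcal/mol in electronic energy between the separate, relaxed molecules of the two sides at ωB97M-V/def2-TZVP//B3LYP-D3(BJ)/def2-SVP in the gas phase. As to this second quantity, the blind forecast of -32.0 kcal/mol for the reaction energy in electronic energy between the separate, relaxed molecules of the two sides at ωB97M-V/def2-TZVP//B3LYP-D3(BJ)/def2-SVP in the gas phase was 18.3 kcal/mol too high.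

The same saddle point can be quoted in other kinds of energy. With the vibrational ground state included, going from electronic energy to electronic energy with zero-point energy at B3LYP-D3(BJ)/def2-SVP in the gas phase moves the barrier, counted from the separated molecules, by 0.7 kcal/mol, which counts as about the same. For the thermal step, going from electronic energy to enthalpy at B3LYP-D3(BJ)/def2-SVP in the gas phase moves the barrier, counted from the separated molecules, by 0.2 kcal/mol, which counts as about the same. The free energy is a different matter: going from electronic energy to free energy (harmonic, 1 atm) at B3LYP-D3(BJ)/def2-SVP in the gas phase raises the barrier, counted from the separated molecules, by 13.9 kcal/mol. With the low modes treated after Grimme, the calculation yields a 19.5 kcal/mol barrier in free energy (low modes after Grimme, 1 atm) above the separated molecules at ωB97M-V/def2-TZVP//B3LYP-D3(BJ)/def2-SVP in the gas phase. The standard state of a free energy fixes the concentration or pressure to which every species is referred, and for dissolved species the usual choice is one mole per litre. Referred to that concentration, the result is a 17.6 kcal/mol barrier in free energy (low modes after Grimme, 1 M) above the separated molecules at ωB97M-V/def2-TZVP//B3LYP-D3(BJ)/def2-SVP in the gas phase.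

There remains the starting point of the count. The two molecules form a complex ahead of the saddle point, and from there one finds a 12.0 kcal/mol barrier in electronic energy above the complex of the two partners at ωB97M-V/def2-TZVP//B3LYP-D3(BJ)/def2-SVP in the gas phase. In free energy, from that same complex, the climb comes out as a 13.4 kcal/mol barrier in free energy (low modes after Grimme, 1 atm) above the complex of the two partners at ωB97M-V/def2-TZVP//B3LYP-D3(BJ)/def2-SVP in the gas phase.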